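I start with what is drawn. The dienophile is `O=C1OCC[C:2]1=[CH2:4]`, a lactone ring. Its C2 stands next to the carbonyl group and carries the methylene end C4 outside the ring. The diene of one member is `FC(F)(F)[C:1]([CH:7]=[CH2:3])=[CH2:9]`, and the diene of the other is `C[C:1]([CH:7]=[CH2:3])=[CH2:9]`. Both dienes have the same chain of four carbons: C3, C7, C1, C9. C1 is the one position that varies. It carries a trifluoromethyl group in one member and a methyl group in the other. For the trifluoromethyl member I write out the whole reaction: `FC(F)(F)[C:1]([CH:7]=[CH2:3])=[CH2:9].O=C1OCC[C:2]1=[CH2:4]>>O=C1OCC[C@@:2]12[CH2:3][CH:7]=[C:1](C(F)(F)F)[CH2:9][CH2:4]2`. I count two new bonds, C3-C2 and C9-C4. They close a ring of six atoms. No bond forms at C1. I place the change on an inner carbon of the diene, next to C9, a carbon that does get a new bond.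

The forecaster reasoned that the carbonyl group would make the dienophile electron-poor. It expected the diene's occupied frontier orbital to meet the dienophile's empty one. A methyl group on C1 should push density into the diene and narrow that orbital gap. A trifluoromethyl group should pull density out and widen it. The forecaster concluded that the methyl member would have the lower barrier. It also guessed a figure for the gap between the two barriers.

The level is ωB97M-V/def2-TZVP//B3LYP-D3(BJ)/def2-SVP in the gas phase and the energies are given in electronic energy, unless something else is named; a barrier is counted from the separated molecules. The blind forecast that the methyl member would have the lower barrier does not hold: the barrier in electronic energy above the separated molecules at ωB97M-V/def2-TZVP//B3LYP-D3(BJ)/def2-SVP in the gas phase for the methyl member, 18.0 kcal/mol, is higher than that for the trifluoromethyl member, 15.1 kcal/mol. As for the size of the gap, the blind forecast of 3.0 kcal/mol for the gap by which the methyl member would lie below the other, both barriers taken in electronic energy above the separated molecules at ωB97M-V/def2-TZVP//B3LYP-D3(BJ)/def2-SVP in the gas phase, came out 5.9 kcal/mol too large. In the calculation, the barrier in electronic energy above the separated molecules at ωB97M-V/def2-TZVP//B3LYP-D3(BJ)/def2-SVP in the gas phase of the trifluoromethyl member lies 2.9 kcal/mol below that of the methyl member.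

Now I look at each transition state. By bond order is meant the Wiberg bond order in the IAO basis, by charge the IAO charge, at B3LYP-D3(BJ)/def2-SVP. I ask about C9-C4 now, with C9 bonded to C1, and then about C3-C2. C9-C4 is further along than C3-C2 at the transition state of the trifluoromethyl member. I turn to the other member: at the transition state of the methyl member, C9-C4 is further along than C3-C2. The two members are about the same in the share of its change in bond order that C3-C2 has made, the share of its change in bond order that C9-C4 has made, the charge on C3, the charge on C9 and the charge on C4, all at the transition state.

What differs sits on C2, the carbon where C3-C2 forms. The charge on C2 at the transition state of the methyl member, -0.07 e, is more negative than that at the transition state of the trifluoromethyl member, -0.04 e.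

Where on the path do these saddle points stand? The transition state is early in both members.

Where does the step end? The reaction energy in electronic energy between the separate, relaxed molecules of the two sides at ωB97M-V/def2-TZVP//B3LYP-D3(BJ)/def2-SVP in the gas phase for the trifluoromethyl member, -51.4 kcal/mol, is lower than that for the methyl member, -48.2 kcal/mol.

I end on a second pair of barriers: the barrier in electronic energy above the separated molecules at B3LYP-D3(BJ)/def2-SVP in the gas phase for the trifluoromethyl member, 7.6 kcal/mol, is lower than that for the methyl member, 10.9 kcal/mol.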